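`C[N+:8](=[CH2:7])[N-:3]C(=O)C(F)(F)F.CC(=O)[C:2](C)=[CH2:5]`

A trifluoroacetyl group on N3, a methyl group on N8, and an acetyl and a methyl group on C2 stand beside the reacting atoms in the drawing: `C[N+:8](=[CH2:7])[N-:3]C(=O)C(F)(F)F.CC(=O)[C:2](C)=[CH2:5]>>CC(=O)[C@@:2]1(C)[N:3](C(=O)C(F)(F)F)[N:8](C)[CH2:7][CH2:5]1`. The step drawn here, read from left to right, is a 1,3-dipolar cycloaddition of an azomethine imine to an alkene.

The azomethine imine `C[N+:8](=[CH2:7])[N-:3]C(=O)C(F)(F)F` has three reacting-chain atoms, C7, N8 and N3. C7 is a methylene carbon joined to N8 by a double bond. N8 carries the formal positive charge, and N3, joined to N8 by a single bond, carries the formal negative charge. The alkene `CC(=O)[C:2](C)=[CH2:5]` has its double bond between C2 and C5. C5 is a methylene carbon, and C2 bears no hydrogen. The carbonyl carbon of the acetyl group is bonded directly to C2, next to the double bond. Two bonds form: C7-C5 joins the two methylene carbons, and N3-C2 joins the negatively charged nitrogen to the substituted alkene carbon. C7-N8 drops to a single bond, and C5-C2 drops to a single bond. The product `CC(=O)[C@@:2]1(C)[N:3](C(=O)C(F)(F)F)[N:8](C)[CH2:7][CH2:5]1` contains a five-membered ring made up of C2, N3, N8, C7 and C5, in which the two neighbouring nitrogens are formally neutral. C2 is a stereocentre there, bonded to N3, C5, the methyl group and the acetyl group, and the drawing gives one configuration of it.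

Every barrier here is an electronic energy at B3LYP-D3(BJ)/def2-SVP; as its zero a barrier has the separated molecules; the geometries are those optimised in the gas phase, and a solvent model enters by single-point energies on them. This step has a barrier of 5.2 kcal/mol in the gas phase and one of 7.1 kcal/mol in a conductor-like polarizable continuum model of toluene; the shift with the change of medium is +1.9 kcal/mol. Looking at all 222 counted steps of this class, a median shift of +1.6 kcal/mol is found, and a span of +0.8 kcal/mol to +2.6 kcal/mol for eight of ten; this step is one of the counted; it lies within that span. For a further step that belongs to this class, to get the barrier in the conductor-like model of toluene, add 1.6 kcal/mol to the one in the gas phase, the margin being 1.0 kcal/mol (so far does the span reach from its median); that margin is on the change of medium alone; more than half of the median shift is margin here (1.0 kcal/mol of 1.6 kcal/mol): the direction carries to a further step, the size much less so. Worked through for this step, 5.2 kcal/mol plus 1.6 kcal/mol equals 6.8 kcal/mol; in the conductor-like model of toluene the calculation finds 7.1 kcal/mol; the gap, 0.3 kcal/mol, lies inside the margin; without the 1.6 kcal/mol of the rule the gap is 1.9 kcal/mol. The path computed for this step runs through the exo saddle point. B3LYP-D3(BJ)/def2-SVP puts this step's gas-phase barrier too low: on the same geometries ωB97M-V/def2-TZVP gives 12.7 kcal/mol.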